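Question: what is the barrier of the step `C[C:7](=[O:4])[N:5](C1OCCO1)[Si:2](C)(C)C>>C/[C:7]([O:4][Si:2](C)(C)C)=[N:5]\C1OCCO1`, and how does that number change with the kind of energy, the level and the solvent?

N5 carries three groups: the trimethylsilyl group through Si2, the carbonyl carbon C7, and the ring carbon of the dioxolane ring that lies between its two oxygens. C7 bears a methyl group and O4. In the product, Si2 stands on O4. So the Si2-O4 bond forms, the Si2-N5 bond breaks, N5-C7 rises to a double bond and C7-O4 drops to a single bond.

As drawn, from left to right, this step is a 1,3-shift of a silyl group from nitrogen to oxygen.

The forecaster pictured pentacoordinate silicon bridging N5 and O4 at the saddle point, and it judged that silicon tolerates this well. It reasoned that the dioxolanyl group should draw electron density from N5 and weaken the bond to silicon. The forecaster argued that the stronger bond of silicon to oxygen should favour the product, and that the carbon-oxygen double bond should favour the reactant. It expected the two to nearly cancel, with the electron-poor nitrogen tilting the balance slightly toward the product. It concluded that the step should be roughly thermoneutral and slightly downhill.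

Energies need a convention first: energies are given in electronic energy at ωB97M-V/def2-TZVP//B3LYP-D3(BJ)/def2-SVP in the gas phase, unless something else is named, and a barrier is counted from the reactant at its lowest located minimum. The calculation arrives at a barrier in electronic energy above the reactant at its lowest located minimum at ωB97M-V/def2-TZVP//B3LYP-D3(BJ)/def2-SVP in the gas phase that comes to 17.0 kcal/mol. The blind forecast of 22.0 kcal/mol for the barrier in electronic energy above the reactant at its lowest located minimum at ωB97M-V/def2-TZVP//B3LYP-D3(BJ)/def2-SVP in the gas phase lies 5.0 kcal/mol over the calculated value.

Now the kind of energy. The first move brings a barrier in electronic energy with zero-point energy above the reactant at its lowest located minimum at ωB97M-V/def2-TZVP//B3LYP-D3(BJ)/def2-SVP in the gas phase that comes to 16.3 kcal/mol. Next comes a barrier in enthalpy above the reactant at its lowest located minimum at ωB97M-V/def2-TZVP//B3LYP-D3(BJ)/def2-SVP in the gas phase that comes to 16.0 kcal/mol. The free energy of activation is the free-energy difference between the saddle point and the reactant, the quantity that enters the rate of the step. The harmonic treatment yields a barrier in free energy (harmonic, 1 atm) above the reactant at its lowest located minimum at ωB97M-V/def2-TZVP//B3LYP-D3(BJ)/def2-SVP in the gas phase that comes to 16.4 kcal/mol. The change of standard state brings a barrier in free energy (harmonic, 1 M) above the reactant at its lowest located minimum at ωB97M-V/def2-TZVP//B3LYP-D3(BJ)/def2-SVP in the gas phase that comes to 16.4 kcal/mol. The low-mode treatment at that standard state gives a barrier in free energy (low modes after Grimme, 1 M) above the reactant at its lowest located minimum at ωB97M-V/def2-TZVP//B3LYP-D3(BJ)/def2-SVP in the gas phase that comes to 16.5 kcal/mol.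

Turning to the level of theory, keeping the structures of the saddle point and of the minima on both sides as B3LYP-D3(BJ)/def2-SVP gave them, the barrier in electronic energy above the reactant at its lowest located minimum in the gas phase is 18.9 kcal/mol at B3LYP-D3(BJ)/def2-SVP, 18.0 kcal/mol at M06-2X/6-31G(d), 17.0 kcal/mol at PBE0-D3(BJ)/def2-TZVP, 18.8 kcal/mol at ωB97X-D/def2-SVP and 17.0 kcal/mol at ωB97M-V/def2-TZVP. Set against the geometry's own level, going from B3LYP-D3(BJ)/def2-SVP to PBE0-D3(BJ)/def2-TZVP//B3LYP-D3(BJ)/def2-SVP, in electronic energy in the gas phase, lowers the barrier, counted from the reactant at its lowest located minimum, by 1.9 kcal/mol.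

Continuum solvent comes last, and going from the gas phase to a conductor-like polarizable continuum model of acetonitrile at B3LYP-D3(BJ)/def2-SVP, in electronic energy, raises the barrier, counted from the reactant at its lowest located minimum, by 1.4 kcal/mol.

That leaves where the step leads. The step has a 1.3 kcal/mol reaction energy in electronic energy between the separate, relaxed molecules of the two sides at ωB97M-V/def2-TZVP//B3LYP-D3(BJ)/def2-SVP in the gas phase. The blind forecast of -2.0 kcal/mol for the reaction energy in electronic energy between the separate, relaxed molecules of the two sides at ωB97M-V/def2-TZVP//B3LYP-D3(BJ)/def2-SVP in the gas phase lies 3.3 kcal/mol under the calculated value. The path shows a 1.3 kcal/mol reaction energy in electronic energy between the minima at the two ends of the path at ωB97M-V/def2-TZVP//B3LYP-D3(BJ)/def2-SVP in the gas phase.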